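On seeing `C/C(N)=C\C=C(O)O` drawn beside `CC1(N)C=CC1(O)O`, the forecaster thought of a thermal ring closure of a four-carbon pi system. The labelled equation, `C/[C:5](N)=[CH:3]\[CH:7]=[C:9](O)O>>C[C:5]1(N)[C:9](O)(O)[CH:7]=[CH:3]1`, shows what the drawn structures require. C9-C5 forms and closes a ring of four atoms. C9-C7 drops to a single bond, C7-C3 rises to a double bond, and C5-C3 drops to a single bond. C5 bears a methyl group and an amino group, and C9 bears two hydroxyl groups, so the new bond joins two carbons that carry no hydrogen.

The forecaster reasoned that such a closure should cost energy, since a small ring and the loss of conjugation would be traded for one new sigma bond. It reasoned that the substitution at both termini should add to that cost. The forecaster argued that donor groups on both ends might ease the twisting of the termini slightly, but it thought that this arrangement would offer no strong stabilisation of the transition state by charge transfer. The forecaster concluded that the barrier should lie somewhat above that of an unsubstituted closure. The forecaster inferred that the transition state should look like the product, since it judged the step to cost energy. It pictured termini that would already be rotated, and it expected a new bond that would be developed yet still long. For the forming distance the forecaster assumed the usual range for closures of this type, and it expected the heavily substituted termini to set the value within that range.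

The calculation can be taken up in the same sequence, geometry before energy. As to the course of the closure, the path has a single stage. The saddle point has C9-C5 at 2.18 Å at the transition state, and the ring once closed has C9-C5 at 1.61 Å at the product end of the path. A convention is needed for what comes next: by bond order is meant the Wiberg bond order in the IAO basis, by charge the IAO charge, at B3LYP-D3(BJ)/def2-SVP. The calculation gives C9-C5 with a bond order of 0.39 at the transition state, and on that scale C9-C5 has covered 42% of the way to its product bond order. Along the carbon skeleton of the diene the calculation gives C9-C7 with a bond order of 1.24, C7-C3 with a bond order of 1.56 and C5-C3 with a bond order of 1.25. The question of charge transfer between the termini can be put to the charges. For the dihydroxy terminus the calculation gives a charge of 0.39 e on C9 at the reactant end of the path and a charge of 0.35 e on C9 at the transition state. For the amino-bearing terminus it gives a charge of 0.11 e on C5 at the reactant end of the path and a charge of 0.10 e on C5 at the transition state.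

The energies need their own convention: unless something else is named, an energy here is an electronic energy at M06-2X/def2-TZVP on geometries from B3LYP-D3(BJ)/def2-SVP in the gas phase, and a barrier is counted from the minimum at the reactant end of the path. For the closure as a whole the calculation gives a reaction energy of 17.5 kcal/mol in electronic energy between the minima at the two ends of the path at M06-2X/def2-TZVP//B3LYP-D3(BJ)/def2-SVP in the gas phase. For the height of the saddle point, three functionals were applied, and on this one geometry the barrier in electronic energy above the minimum at the reactant end of the path in the gas phase comes to 46.0 kcal/mol at B3LYP-D3(BJ)/def2-SVP, 46.0 kcal/mol at ωB97M-V/def2-TZVP and 47.9 kcal/mol at M06-2X/def2-TZVP.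

What remains is the comparison, item by item. On the forming bond: the blind forecast of 2.12 Å for C9-C5 at the transition state came out 0.06 Å too short, which counts as a hit. On the position of the saddle point along the path: the blind forecast that the transition state would be late does not hold: this is a central transition state. On the barrier: the blind forecast of 40.0 kcal/mol for the barrier in electronic energy above the minimum at the reactant end of the path at M06-2X/def2-TZVP//B3LYP-D3(BJ)/def2-SVP in the gas phase came out 7.9 kcal/mol too low.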